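The bonds to make and the bonds to break all sit in this one drawing: `[BH3-:7][NH3+:8].C1CC[C:6](=[O:5])C1>>[BH2:7][NH2:8].C1CC[CH:6]([OH:5])C1`. H8-O5 and H7-C6 form, while H8-N8 and B7-H7 break. The step drawn here, read from left to right, is a transfer of two hydrogens from an amine borane to a carbonyl group.

Start with the molecule that gives up the hydrogens, ammonia borane, `[BH3-][NH3+]`. It is one boron joined to one nitrogen, with three hydrogens on each atom, and as drawn the boron carries the formal negative charge and the nitrogen the formal positive one. In the labelled form, `[BH3-:7][NH3+:8]`, H7 sits on B7 and H8 sits on N8. The other two hydrogens on each of these atoms stay where they are.

The partner is cyclopentanone, `O=C1CCCC1`, a five-membered carbon ring with one carbonyl group and four methylene groups, and with no other substituent. In the labelled form, `C1CC[C:6](=[O:5])C1`, C6 is the carbonyl carbon and O5 the carbonyl oxygen. C6 has a ring methylene group on each side, and O5 is bonded to C6 alone.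

Now the right-hand side. Aminoborane, `[BH2:7][NH2:8]`, keeps B7 joined to N8, with two hydrogens left on each atom and no formal charges as drawn. Cyclopentanol, `[OH:5][CH:6]1CCCC1`, has the former H7 on C6 and the former H8 on O5, so C6-O5 drops to a single bond and the carbonyl group has become an alcohol. The carbon ring itself comes through unchanged, and its methylene groups take no part in the bond changes.

Read across the arrow, the bookkeeping is simple. H7 goes from boron to the carbonyl carbon, and H8 goes from nitrogen to the carbonyl oxygen. The two atoms that lose a hydrogen are bonded to each other, and so are the two atoms that gain one. As drawn, B7 and N8 end up with no bond to C6 or O5, so the two molecules trade hydrogens and part again. The question for the path is how far these four bonds have come at its saddle point.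

A bond's progress is the share made of its change in Wiberg bond order from end to end of the path; the energies, electronic, in the gas phase, at B3LYP-D3(BJ)/def2-SVP, count from the complex of the two partners. This step's barrier is 16.4 kcal/mol and its reaction energy -7.1 kcal/mol. The saddle point has H8-O5 at 1.31 Å (bond order 0.34), H7-C6 at 1.41 Å (bond order 0.40), H8-N8 at 1.18 Å (bond order 0.56) and B7-H7 at 1.35 Å (bond order 0.54). On the mean the four forming and breaking bonds have come 39% of their way at the saddle point; the 97 steps of its class computed alike show a median of 38%, eight of ten between 35% and 41%: this step lies inside that span. These steps split at their median reaction energy, -15.3 kcal/mol: the more downhill half has its saddle points at a median of 38%, the other half at 39%: within a point of each other: in this class the two halves do not part; this step is of the less downhill half. Its class beside two others computed alike, in the order of their median reaction energies; each gives that median and the median of how far the bonds have come at the saddle points: 65 steps of the kind a loss of carbon dioxide from a dioxazolone to an isocyanate (the Lossen type): -46.0 kcal/mol, 45%; this step's own class, 97 steps: -15.3 kcal/mol, 38%; 409 steps of the kind a retro-hetero-Diels-Alder loss of carbon dioxide from a 3,6-dihydro-2-pyranone to a diene: -0.4 kcal/mol, 53%. On a next step of this step's class allow for 3 points to either side of the class's median: eight of ten or more of its steps lie within that.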